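On seeing `C[Si](C)(C)C[CH2:6][C:2](=O)[N-:7][Br:9]>>C[Si](C)(C)C[CH2:6][N:7]=[C:2]=O.[Br-:9]`, the forecaster pictured C6 moving from C2 over to N7 with its electron pair as the bromine left in the same motion.

The step drawn here, read from left to right, is a Hofmann rearrangement of an N-haloamide anion to an isocyanate and a halide ion.

Take the drawing as it stands. C2 is the carbonyl carbon and is bonded to C6, a methylene carbon. One further methylene carbon links C6 to the trimethylsilyl group. N7 is bonded to C2, bears the formal negative charge and holds Br9. One bond forms and two break: C6-N7 forms, C6-C2 breaks and N7-Br9 breaks. C2-N7 gains double-bond character, and C2 ends up with double bonds to N7 and to oxygen. The right side of the arrow holds `C[Si](C)(C)CCN=C=O` and the free ion `[Br-]`.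

The forecaster reasoned that the anionic nitrogen and a good leaving group should keep the barrier from being a hard one. It thought that a primary carbon should migrate reasonably well. The forecaster thought the silyl-bearing chain would help a little. The polar medium around the molecule was expected to stabilise the departing bromide. On the geometry, the forecaster expected C6-C2 to be stretched but unbroken at the saddle point, since the migration would be only partway along. It expected N7-Br9 to be clearly elongated by then, because the bromine would have to be departing already to create the electron deficiency that draws the alkyl group across. The forecaster judged that both breaking bonds would be stretched at the saddle point. It concluded that the transition state would be central.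

Now to the optimised structures. Which bond has to give way at the carbonyl carbon? The calculation has C6-C2 measuring 1.54 Å at the reactant end of the path and C6-C2 measuring 1.74 Å at the transition state. The forecast of 1.95 Å for C6-C2 came out 0.21 Å too long.

Where does the bromine stand by the saddle point? The optimised structure has N7-Br9 measuring 1.97 Å at the reactant end of the path and N7-Br9 measuring 2.58 Å at the transition state. The forecast of 2.40 Å for N7-Br9 came out 0.18 Å too short.

What about the bond being made? The link to nitrogen goes from C6-N7 measuring 2.13 Å to C6-N7 measuring 1.45 Å at the product end of the path.

Lengths alone give only part of the story, and bond orders give the rest. Bond orders are Wiberg bond orders in the IAO basis and charges are IAO charges, at B3LYP-D3(BJ)/ma-def2-SVP (with p functions on hydrogen). At the saddle point the computed structure shows a C6-C2 bond order of 0.57 at the transition state and an N7-Br9 bond order of 0.31. Beside these stand a C6-N7 bond order of 0.25 and a C2-N7 bond order of 1.76.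

How far has each bond come? Bond by bond, C6-N7 stands at 24% of its change in bond order, C6-C2 stands at 39% of its change in bond order and N7-Br9 stands at 66% of its change in bond order. On average the three forming and breaking bonds stand at 43% of their change in bond order, and the blind forecast that the transition state would be central holds: the saddle point is central.

Within that picture, N7-Br9 is further along than C6-N7 at the transition state, and at the transition state, C6-C2 is less advanced than N7-Br9. Along the path N7-Br9 changes before C6-N7. The path runs in one stage.

What does the motion over the saddle point look like? The structure carries a single imaginary frequency of 439i cm-1. In that motion, N7-Br9 makes up 42% of the stretching of the three forming and breaking bonds in the imaginary mode, C6-C2 makes up 38% of the stretching of the three forming and breaking bonds in the imaginary mode and C6-N7 makes up 19% of the stretching of the three forming and breaking bonds in the imaginary mode.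

And the atoms themselves, what do they carry? At the leaving end the calculation puts a charge of -0.13 e on Br9 at the reactant end of the path and a charge of -0.72 e on Br9 at the transition state. The nitrogen has a charge of -0.58 e on N7 at the reactant end of the path and a charge of -0.37 e on N7 at the transition state. The moving carbon has a charge of -0.26 e on C6 at the reactant end of the path and a charge of -0.18 e on C6 at the transition state. The carbonyl carbon has a charge of 0.38 e on C2 at the reactant end of the path and a charge of 0.42 e on C2 at the transition state.

That leaves the energies, which a synthetic chemist asks about as soon as the structures are clear. What follows is electronic energy at ωB97M-V/def2-TZVP on geometries from B3LYP-D3(BJ)/ma-def2-SVP (with p functions on hydrogen) in a conductor-like polarizable continuum model of water wherever nothing else is named, with each barrier counted from the minimum at the reactant end of the path; the geometries were optimised in that medium too. Across the step there is a reaction energy in electronic energy between the minima at the two ends of the path at ωB97M-V/def2-TZVP//B3LYP-D3(BJ)/ma-def2-SVP (with p functions on hydrogen) in a conductor-like polarizable continuum model of water that comes to -41.4 kcal/mol.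

How high is the climb to the saddle point? With the saddle point and the minima on both sides kept as optimised at B3LYP-D3(BJ)/ma-def2-SVP (with p functions on hydrogen), the barrier in electronic energy above the minimum at the reactant end of the path in a conductor-like polarizable continuum model of water comes to 13.3 kcal/mol at B3LYP-D3(BJ)/ma-def2-SVP (with p functions on hydrogen), 11.9 kcal/mol at B3LYP-D3(BJ)/def2-TZVP, 16.5 kcal/mol at M06-2X/def2-TZVP, 16.5 kcal/mol at ωB97X-D/def2-TZVP and 17.1 kcal/mol at ωB97M-V/def2-TZVP. The blind forecast of 21.0 kcal/mol for the barrier in electronic energy above the minimum at the reactant end of the path at ωB97M-V/def2-TZVP//B3LYP-D3(BJ)/ma-def2-SVP (with p functions on hydrogen) in a conductor-like polarizable continuum model of water came out 3.9 kcal/mol too high.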